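`Cl[C:9]#[N+:5][N-:7]c1ccccc1.NC(=O)[CH:4]=[CH2:6]>>NC(=O)[C@@H:4]1[N:7](c2ccccc2)[N:5]=[C:9](Cl)[CH2:6]1`

`Cl[C:9]#[N+:5][N-:7]c1ccccc1.C[CH:4]=[CH2:6]>>C[C@H:4]1[N:7](c2ccccc2)[N:5]=[C:9](Cl)[CH2:6]1`

One class holds both reactions shown: taken from left to right as drawn, either one is a 1,3-dipolar cycloaddition of a nitrile imine to an alkene.

The single change between the two structures is the group on C4: a carbamoyl group in the carbamoyl member, a methyl group in the methyl member. The left-hand side of each reaction holds two molecules. One of them is common to both members: a chain of C9, N5 and N7, with chlorine on C9, a triple bond between C9 and N5, a formal positive charge on N5, a formal negative charge on N7 and a phenyl ring on N7. The other is an alkene, with C6 as its methylene end and C4 as the carbon that bears the varied group. The right-hand side holds one molecule, built around a ring of five atoms in the sequence C4, N7, N5, C9, C6. Two new bonds stand in that ring: C9-C6 forms and N7-C4 forms. No bond breaks. C6-C4 drops to a single bond, the triple bond between C9 and N5 is drawn as a double bond on the right-hand side, and the formal charges on N5 and N7 are gone. The varied group sits directly on C4, an atom whose bonds change: on the left-hand side C4 is an alkene carbon, and on the right-hand side it is a ring carbon bonded to N7.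

At neither level is a structure relaxed again: reactants and products stand as optimised at B3LYP-D3(BJ)/def2-SVP; right-hand side less left-hand side, taken between the separate, relaxed molecules of the two sides: that is either member's reaction energy; a difference of 1.0 kcal/mol or less is too close to call; above that, the lower reaction energy is the more negative or less positive one; neither the kind of energy nor the medium changes: each number is an electronic reaction energy in the gas phase.

At B3LYP-D3(BJ)/def2-SVP, -72.1 kcal/mol is computed as the reaction energy of the carbamoyl member, -71.6 kcal/mol as that of the methyl member; with a difference of 0.5 kcal/mol no lower member is named.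

For the reaction energy at ωB97M-V/def2-TZVP the calculation returns -78.2 kcal/mol for the carbamoyl member and -77.1 kcal/mol for the methyl member: the carbamoyl member is lower in reaction energy by 1.1 kcal/mol.

The difference, the methyl member's reaction energy less the carbamoyl member's, is what a formal exchange would cost or give: the methyl member's reaction forwards together with the carbamoyl member's backwards.

The shifts from B3LYP-D3(BJ)/def2-SVP to ωB97M-V/def2-TZVP are -6.1 kcal/mol (the carbamoyl member) and -5.5 kcal/mol (the methyl member); the difference was +0.5 kcal/mol and becomes +1.1 kcal/mol: a change of 0.6 kcal/mol.

Within the class (149 counted pairs from 178 reactions), by size, reaction energies shift by 5.2 kcal/mol in the median and differences change by 0.6 kcal/mol; eight in ten differences change by no more than 1.0 kcal/mol; a lower member is named at B3LYP-D3(BJ)/def2-SVP in 101 pairs; at ωB97M-V/def2-TZVP that member stays lower in 83, gives way in 3, and the call is too close in 15; this pair is one of the pairs counted for the class.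

Looking ahead to the next pair of this class, take the difference as it stands at B3LYP-D3(BJ)/def2-SVP and use that value at ωB97M-V/def2-TZVP: eight pairs out of ten stay within 1.0 kcal/mol; in 83 of the 101 ranked pairs the lower member stays the same; for a single reaction energy the median shift is 5.2 kcal/mol: at least twice a difference's 0.6 kcal/mol; the 1.0 kcal/mol reflects how the differences scatter, not how accurate either level is.

The rule, applied to this pair, misses by 0.6 kcal/mol, within the 1.0 kcal/mol allowed; and a ranking is possible at ωB97M-V/def2-TZVP (the carbamoyl member lower) but not at B3LYP-D3(BJ)/def2-SVP.

How often such an estimate holds was counted on some computed cases of the class; for further cases it may hold less often.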